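`C[C:4](=O)[NH:9][CH:6]=O`

Let us put the bonds on the board. C4-N9 breaks, C6-H6 breaks, and C4-H6 forms. Those are the three changes that the drawn structures show, and they all belong to one step.

We start from `C[C:4](=O)[NH:9][CH:6]=O`. N9 stands between two carbonyl carbons: C4, which bears the methyl group, and C6, which bears H6. On the other side of the arrow we have `C[CH:4]=O` and `O=[C:6]=[NH:9]`. H6 has left C6 and now stands on C4, while N9 has let go of C4 and stays with C6. N9-C6, drawn single in the reactant, rises to a double bond in the second product.

What does the saddle point look like? H6 has to travel from C6 to C4, and these two carbons are both joined to N9. So the reacting atoms C4, N9, C6 and H6 form a ring of four atoms at the saddle point.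

The saddle point and the minima on both sides of it are optimised at B3LYP-D3(BJ)/def2-SVP in the gas phase. Every other level that we look at is a single point on those geometries.

Now the open questions. How high is the climb to this ring? How does the number move when we take the same functional in its other form, and how does it move when we change both the functional and the basis set?

Before any number goes on the board, we fix our convention: barriers are counted from the minimum at the reactant end of the path; unless something else is named they are given in electronic energy, in the gas phase, at B3LYP-D3(BJ)/def2-SVP.

For the barriers, the calculation tells us that on the geometries optimised at B3LYP-D3(BJ)/def2-SVP, the saddle point's and those of the minima on both sides, the barrier in electronic energy above the minimum at the reactant end of the path in the gas phase comes to 70.6 kcal/mol at B3LYP/def2-SVP, 74.0 kcal/mol at ωB97M-V/def2-TZVP and 70.4 kcal/mol at B3LYP-D3(BJ)/def2-SVP.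

The reaction energies get a line of their own. At the geometry's own level the calculation gives a reaction energy of 18.0 kcal/mol in electronic energy between the minima at the two ends of the path at B3LYP-D3(BJ)/def2-SVP in the gas phase. Next to it we write a reaction energy of 16.1 kcal/mol in electronic energy between the minima at the two ends of the path at B3LYP/def2-SVP//B3LYP-D3(BJ)/def2-SVP in the gas phase. The third entry from the calculation is a reaction energy of 17.2 kcal/mol in electronic energy between the minima at the two ends of the path at ωB97M-V/def2-TZVP//B3LYP-D3(BJ)/def2-SVP in the gas phase.

Then we turn to the shifts of the barrier against the geometry's own level, in the same order of levels. According to the calculation, going from B3LYP-D3(BJ)/def2-SVP to B3LYP/def2-SVP//B3LYP-D3(BJ)/def2-SVP, in electronic energy in the gas phase, moves the barrier, counted from the minimum at the reactant end of the path, by 0.1 kcal/mol, which counts as about the same. With the other functional and basis set the calculation finds that going from B3LYP-D3(BJ)/def2-SVP to ωB97M-V/def2-TZVP//B3LYP-D3(BJ)/def2-SVP, in electronic energy in the gas phase, raises the barrier, counted from the minimum at the reactant end of the path, by 3.5 kcal/mol.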